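The two reactions differ in one group: the furan `Br[c:2]1[cH:7][cH:4]o[cH:8]1` of the bromo member carries a bromine atom on C2, and the furan `COc1ccoc1` of the methoxy member carries a methoxy group on that same carbon. The partner in both is the aldehyde `O=CC1CC1`, and the reactions read `Br[c:2]1[cH:7][cH:4]o[cH:8]1.C1CC1[CH:6]=[O:9]>>Br[C:2]1=[CH:7][C@@H:4]2O[C@H:8]1[C@H:6](C1CC1)[O:9]2` and `CO[c:2]1[cH:7][cH:4]o[cH:8]1.C1CC1[CH:6]=[O:9]>>CO[C:2]1=[CH:7][C@H:4]2O[C@@H:8]1[C@@H:6](C1CC1)[O:9]2`. Two bonds form, C8-C6 and C4-O9. C6-O9 drops to a single bond, C2-C7 rises to a double bond, and C8-C2 and C7-C4 drop to single bonds. The varied group stands on an atom that takes on no new partner: C2 is bonded to C8, which gains the new bond to C6, and it reaches C4 through C7.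

Several things are open. How high is the barrier in each member? Does the change at C2 touch C8-C6, the new bond next to the group, differently from C4-O9, the other new bond? What charge does O9 carry on its way to the product? And where does each reaction end?

Unless something else is named, an energy here is an electronic energy at ωB97M-V/def2-TZVP on geometries from B3LYP-D3(BJ)/def2-SVP in the gas phase, and a barrier is counted from the separated molecules. In the calculation, going from the methoxy member to the bromo member raises the barrier in electronic energy above the separated molecules at ωB97M-V/def2-TZVP//B3LYP-D3(BJ)/def2-SVP in the gas phase by 4.0 kcal/mol, from 22.5 kcal/mol to 26.5 kcal/mol.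

Now the transition states. In each member the reacting atoms form a ring of six atoms, and the shape is endo. By bond order is meant the Wiberg bond order in the IAO basis, by charge the IAO charge, at B3LYP-D3(BJ)/def2-SVP. The bond to ask about at the outset is C8-C6, formed at the carbon beside C2, and the question is how it stands against C4-O9. At the transition state of the bromo member, C8-C6 is further along than C4-O9, and at the transition state of the methoxy member, C8-C6 is further along than C4-O9. How evenly do the two forming bonds change? On that score, the synchronicity at the transition state of the bromo member, 0.81, is larger than that at the transition state of the methoxy member, 0.75. Along the path, the transition state is central in both members. Turning to the carbons of the new bonds and to the progress of those bonds, the two members are about the same in the mean share of their change in bond order that the two forming bonds have made, the charge on C8, the charge on C4 and the charge on C6, all at the transition state. O9, bonded to C6 alone in the aldehyde and to both C6 and C4 in the product, is the remaining reacting atom with a charge to compare: the charge on O9 at the transition state of the methoxy member, -0.51 e, is more negative than that at the transition state of the bromo member, -0.48 e.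

The drawn products carry the varied group on the new double bond C2-C7. Where does each reaction end in energy? In the calculation, the reaction energy in electronic energy between the separate, relaxed molecules of the two sides at ωB97M-V/def2-TZVP//B3LYP-D3(BJ)/def2-SVP in the gas phase for the methoxy member, -1.8 kcal/mol, is lower than that for the bromo member, 2.3 kcal/mol. Returning to the barriers, the calculation also has that the barrier in electronic energy above the separated molecules at B3LYP-D3(BJ)/def2-SVP in the gas phase for the bromo member, 25.4 kcal/mol, is higher than that for the methoxy member, 21.6 kcal/mol.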